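The ring of atoms in which the bonds change is the thing to find in this reaction: `C1CC1[N+:9](=[CH2:1])[O-:6].N#CC[CH:4]=[CH2:5]>>N#CC[C@H:4]1[O:6][N:9](C2CC2)[CH2:1][CH2:5]1`. The step drawn here, read from left to right, is a 1,3-dipolar cycloaddition of a nitrone to an alkene. The nitrone, `[CH2:1]=[N+:9]([O-:6])C1CC1`, has a methylene end, C1, joined by a double bond to N9. N9 carries the positive formal charge and a cyclopropyl group, and its oxygen, O6, carries the negative formal charge. The alkene, `[CH2:5]=[CH:4]CC#N`, has a methylene end, C5, joined by a double bond to C4, and C4 bears a hydrogen and the cyanomethyl group. At the saddle point C1, N9, O6, C4 and C5 form a ring of five atoms, and its shape is exo, with cyanomethyl as the reference group. Two bonds form: C1-C5 joins the two alkene-side and nitrone-side carbons, and O6-C4 joins the oxygen to the carbon bearing cyanomethyl. C1-N9 drops to a single bond, and C5-C4 drops to a single bond. The product, `N#CC[C@@H:4]1[CH2:5][CH2:1][N:9](C2CC2)[O:6]1`, has a new saturated ring in which N9 and O6 bear no formal charge, and C4 now bears O6, C5, hydrogen and cyanomethyl. In this class two molecules meet at the saddle point; its barriers here are measured from the separated molecules, at B3LYP-D3(BJ)/def2-SVP, gas phase, on that level's own geometries and harmonic frequencies. At absolute zero the vibrations still hold energy, the zero-point energy; its change up to the saddle point corrects the electronic barrier. This step's barrier is 4.1 kcal/mol in electronic energy and 5.7 kcal/mol with zero-point energy: a correction of +1.6 kcal/mol. 319 steps of the class are counted: their median correction is +1.6 kcal/mol, and four of five run from +1.2 kcal/mol to +1.9 kcal/mol; this step's correction lies inside that range. Adding 1.6 kcal/mol to the electronic barrier of each of these steps gave the one with zero-point energy to within 0.4 kcal/mol in at least four cases in five: the margin to keep. For this step the sum is 5.7 kcal/mol, the computed barrier 5.7 kcal/mol: a gap of 0.0 kcal/mol, inside the margin.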